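Groups on the reacting atoms first, straight from the drawing: `C[Si](C)(C)C[N:3]=[N+:7]=[N-:9].C[C:5]1=[CH:1]C1>>C[Si](C)(C)C[N:3]1[N:7]=[N:9][C@@:5]2(C)C[C@@H:1]12`. N3 of the azide carries a methylene group, and that methylene bears a silicon with three methyl groups. In the other partner, C5 carries a methyl group and C1 carries one hydrogen. C1 and C5 are joined by the double bond of a three-membered ring.

Two new bonds form, N3-C1 and N9-C5. C1-C5 drops to a single bond, and N3-N7 drops to a single bond. In the drawn product, N3, N7, N9, C5 and C1 make a ring of five atoms, fused to the three-membered ring at C1-C5.

As drawn, from left to right, this step is a 1,3-dipolar cycloaddition of an azide to an alkene.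

The forecaster reasoned that C1 and C5 would be eager to turn tetrahedral. It expected this to bring the barrier under that of an ordinary alkene. The forecaster reasoned that the silylmethyl group would act as a simple alkyl group, so the azide would behave as an ordinary alkyl azide. For the reaction energy it argued that turning a nitrogen-nitrogen pi bond and a carbon-carbon pi bond into two sigma bonds would already release much energy with an ordinary alkene. It expected the loss of the ring double bond to add further on top.

Now for actual energies. Unless the sentence names something else, read every energy as electronic energy at ωB97M-V/def2-TZVP on geometries from B3LYP-D3(BJ)/def2-SVP in the gas phase and every barrier as measured from the separated molecules.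

How high is the saddle point? The calculation finds a 15.3 kcal/mol barrier at ωB97M-V/def2-TZVP//B3LYP-D3(BJ)/def2-SVP in the gas phase, in electronic energy, above the separated molecules. The blind forecast of 11.0 kcal/mol for the barrier in electronic energy above the separated molecules at ωB97M-V/def2-TZVP//B3LYP-D3(BJ)/def2-SVP in the gas phase lies 4.3 kcal/mol under the calculated value.

Where the count starts matters for that figure. The same saddle point also comes out with an 18.9 kcal/mol barrier at ωB97M-V/def2-TZVP//B3LYP-D3(BJ)/def2-SVP in the gas phase, in electronic energy, above the complex of the two partners.

The gap between the two zeros can also be read on the method that made the geometries. Counted from the complex of the two partners the barrier in electronic energy at B3LYP-D3(BJ)/def2-SVP in the gas phase is 5.2 kcal/mol higher than counted from the separated molecules. Keep basis-set superposition in mind: with a double-zeta basis, partners that sit close use each other's basis functions, so the complex and the saddle point both come out a few kcal/mol too low relative to the separated molecules.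

Now keep the geometries and change only the method. On the geometries optimised at B3LYP-D3(BJ)/def2-SVP, the saddle point's and those of the minima on both sides, the barrier in electronic energy above the separated molecules in the gas phase comes to 9.8 kcal/mol at B3LYP-D3(BJ)/def2-SVP, 16.6 kcal/mol at B3LYP/6-31G(d), 15.1 kcal/mol at M06-2X/6-311+G(d,p), 15.1 kcal/mol at ωB97X-D/6-311+G(d,p) and 15.3 kcal/mol at ωB97M-V/def2-TZVP.

Each of these also deserves a line of its own in my notes. Set against B3LYP-D3(BJ)/def2-SVP, B3LYP/6-31G(d)//B3LYP-D3(BJ)/def2-SVP raises the barrier, counted from the separated molecules, by 6.8 kcal/mol; both barriers are in electronic energy in the gas phase. Next down the list, set against B3LYP-D3(BJ)/def2-SVP, M06-2X/6-311+G(d,p)//B3LYP-D3(BJ)/def2-SVP raises the barrier, counted from the separated molecules, by 5.3 kcal/mol; both barriers are in electronic energy in the gas phase. And for the last of the three, set against B3LYP-D3(BJ)/def2-SVP, ωB97X-D/6-311+G(d,p)//B3LYP-D3(BJ)/def2-SVP raises the barrier, counted from the separated molecules, by 5.3 kcal/mol; both barriers are in electronic energy in the gas phase.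

Last question: where does the step lead? The path has a reaction energy of -53.6 kcal/mol at ωB97M-V/def2-TZVP//B3LYP-D3(BJ)/def2-SVP in the gas phase, in electronic energy, between the minima at the two ends of the path. The same path also shows a reaction energy of -49.1 kcal/mol at B3LYP-D3(BJ)/def2-SVP in the gas phase, in electronic energy, between the minima at the two ends of the path. The step carries a reaction energy of -57.2 kcal/mol at ωB97M-V/def2-TZVP//B3LYP-D3(BJ)/def2-SVP in the gas phase, in electronic energy, between the separate, relaxed molecules of the two sides. The blind forecast of -55.0 kcal/mol for the reaction energy in electronic energy between the separate, relaxed molecules of the two sides at ωB97M-V/def2-TZVP//B3LYP-D3(BJ)/def2-SVP in the gas phase lies 2.2 kcal/mol over the calculated value.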